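How high is the barrier when a ruthenium hydride meets an aryl aldehyde? Here is the step, colleague.

`c1ccc([CH:3]=[O:1])c(-n2cnc3ccccc32)c1.[RuH2:5]<-1<-2(<-[C-]#[O+])<-[P](C(C)C)(C(C)C)CC[NH:6]1CC[P]2(C(C)C)C(C)C>>c1ccc([CH2:3][O-:1])c(-n2cnc3ccccc32)c1.[RuH+:5]<-1<-2(<-[NH:6](CC[P]1(C(C)C)C(C)C)CC[P]2(C(C)C)C(C)C)<-[C-]#[O+]`

The aldehyde group, C3 with O1, sits on a benzene ring, and the neighbouring ring position carries a fused nitrogen ring system. In kind, the step is a hydride transfer from ruthenium to a carbonyl carbon, which gives an ion pair. As the drawing has it, C3-H5 forms while Ru5-H5 breaks. The source of both energies and geometries is the neural network potential OrbMol v2. In the starting complex Ru5 carries carbon monoxide and an amine pincer with two diisopropylphosphino arms. Besides H5, Ru5 holds another hydride, and H6 sits on the amine nitrogen N6. In the drawing an arrow marks a bond for which the ligand gives both electrons. At the start the two molecules form a single complex.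

The forecaster had the structures, the type of step, the method and a remark on the start, but no number. The forecaster placed H5 opposite the other hydride on Ru5, the usual geometry for such a pincer complex, and reasoned that the strong donors competing across the metal left Ru5-H5 long and very hydridic. It judged that the electron-rich phosphino arms added to this, that the carbon monoxide withdrew only modestly, and that transfer was therefore easy. It gave H6 the main role, reasoning that this amine proton held O1 by a hydrogen bond before, during and after the step, and it took the starting form to be a bound complex already. It expected that contact to strengthen as charge built on O1 and to pay for much of the charge separation, normally costly in the gas phase, with the alkoxide staying paired to the cationic metal fragment through N6-H6. It reasoned that the aldehyde lost a little reactivity to its ring yet gained from the electron-poor nitrogen ring group beside it, which left C3 open. From a mildly uphill step it judged that the saddle point lay somewhat toward the final form, with C3-H5 well short of a full bond.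

OrbMol v2 approximates ωB97M-V/def2-TZVPD, and a small network trained at that level on like steps corrected the electronic energies. Zero-point energy is missing from the electronic energies, and a hydrogen moves in this step. Barriers count from the starting form, as gas-phase electronic energy. The computation finds a barrier of 4.0 kcal/mol and 5.4 kcal/mol for the reverse step. Just one starting conformer and arrangement of the partners was followed. Counted from the start, the final form is 1.4 kcal/mol lower. For the barrier the forecast was 8.0 kcal/mol, 4.0 kcal/mol too high. On the end minus the start the forecaster named 3.0 kcal/mol, which is 4.4 kcal/mol too high.

Now follow the hydrogen in transit. C3-H5 is 1.67 Å in the transition state, and at the transition state Ru5-H5 comes to 1.78 Å. For C3-H5 in the transition structure the forecast stood at 1.62 Å, 0.05 Å too short. The guess for Ru5-H5 at the saddle, 1.87 Å, ended up 0.09 Å too long. On the amine side, O1···H6 stands at 1.75 Å at the saddle, and at the transition state N6-H6 stands at 1.03 Å. The angle N6-H6-O1 measures 165° at the saddle point. The remaining figures complete the picture of the metal and the aldehyde. At the saddle point O1-C3 is 1.24 Å, and Ru5-N6 is 2.18 Å at the transition state. The angle Ru5-H5-C3 is 144° at the saddle.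

A housekeeping point for your file: no bond lengths are given for the start and the end, as too few were checked. For the picture to carry away, follow H5 and H6 to the finish. At the end H6 is still on N6 and holds O1, and the two ions lie together as a pair. At the end H5 still bridges to Ru5, although the drawing gives no bond.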